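`C/[CH:6]=[C:3](\N)[CH:8]=[O:1]`

Both members carry the same four reacting atoms: the carbonyl oxygen O1, the aldehyde carbon C8, the central carbon C3 and the alkene carbon C6, which bears a methyl group. In the amino member, `C/[CH:6]=[C:3](\N)[CH:8]=[O:1]`, an amino group sits on C3; in the hydrogen member, `C/[CH:6]=[CH:3]/[CH:8]=[O:1]`, that position holds a hydrogen atom. The step closes the open chain to a ring of four atoms, written for the amino member as `C/[CH:6]=[C:3](\N)[CH:8]=[O:1]>>C[CH:6]1[O:1][CH:8]=[C:3]1N`. C6-O1 forms. C3 lies next to C6 and next to C8, and the new bond does not involve it.

The forecaster reasoned that the nitrogen lone pair conjugates with the alkene and with the carbonyl group of the open chain, but was mistaken about the carbonyl group, which is only cross-conjugated with that lone pair. It reasoned that this stabilisation of the starting material would be partly given up on the way to the transition state, where the chain should twist. In the forecaster's view the amino group would recover little of it in the ring, where the ring oxygen should compete for the same double bond. The forecaster argued that nitrogen would push electron density toward C6, the atom that the oxygen lone pair should approach. From both arguments the forecaster expected the hydrogen member to have the lower barrier.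

A convention comes before any energy: unless something else is named, an energy here is an electronic energy at ωB97M-V/def2-TZVP on geometries from B3LYP-D3(BJ)/def2-SVP in the gas phase, and a barrier is counted from the minimum at the reactant end of the path. On the order of the two members, the blind forecast that the hydrogen member would have the lower barrier holds: the barrier in electronic energy above the minimum at the reactant end of the path at ωB97M-V/def2-TZVP//B3LYP-D3(BJ)/def2-SVP in the gas phase for the amino member, 52.8 kcal/mol, is higher than that for the hydrogen member, 49.8 kcal/mol. For the size of the separation, the blind forecast of 4.0 kcal/mol for the gap by which the hydrogen member would lie below the other, both barriers taken in electronic energy above the minimum at the reactant end of the path at ωB97M-V/def2-TZVP//B3LYP-D3(BJ)/def2-SVP in the gas phase, came out 1.0 kcal/mol too large, which counts as a hit. Stated from one member to the other, the barrier in electronic energy above the minimum at the reactant end of the path at ωB97M-V/def2-TZVP//B3LYP-D3(BJ)/def2-SVP in the gas phase of the amino member lies 3.0 kcal/mol above that of the hydrogen member.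

The next thing to ask about is the forming bond at each transition state, where the reacting atoms make a ring of four. For that purpose, by bond order is meant the Wiberg bond order in the IAO basis, at B3LYP-D3(BJ)/def2-SVP. Along C6-O1, the share of its change in bond order that C6-O1 has made at the transition state of the hydrogen member, 55%, and that at the transition state of the amino member, 56%, are about the same. As to the place of the saddle point on the path, the transition state is central in both members. At the product end, the reaction energy in electronic energy between the minima at the two ends of the path at ωB97M-V/def2-TZVP//B3LYP-D3(BJ)/def2-SVP in the gas phase for the amino member, 26.3 kcal/mol, is higher than that for the hydrogen member, 24.1 kcal/mol. On the energy surface of the geometries themselves the calculation finds a 54.3 kcal/mol barrier in electronic energy above the minimum at the reactant end of the path at B3LYP-D3(BJ)/def2-SVP in the gas phase for the amino member. The other structure comes to a 51.4 kcal/mol barrier in electronic energy above the minimum at the reactant end of the path at B3LYP-D3(BJ)/def2-SVP in the gas phase for the hydrogen member.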